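`C/[N:1]=[C:3](\c1ccccc1F)[O:5][c:6]1ccccc1`

C6-N1 has to form and C6-O5 has to break in this step: `C/[N:1]=[C:3](\c1ccccc1F)[O:5][c:6]1ccccc1>>C[N:1]([C:3](c1ccccc1F)=[O:5])[c:6]1ccccc1`. The step drawn here, read from left to right, is a Chapman rearrangement.

What is the starting molecule? It is a neutral aryl imidate, `C/[N:1]=[C:3](/[O:5][c:6]1ccccc1)c1ccccc1F`. Its central carbon, C3, has three partners: N1 through a double bond, O5 through a single bond, and a fluorophenyl ring through one ring carbon. N1 carries a methyl group beside its double bond to C3, and it bears no hydrogen. O5 bridges C3 and C6, and C6 is a carbon of a phenyl ring.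

What sits at the reacting atoms beyond these links? The fluorine stands on the ring carbon next to the one bonded to C3. The phenyl ring that holds C6 carries no substituent. Neither ring has a bond of its own among those that change, and each stays a six-membered ring from left to right.

Which atom changes its partner? C6 does. C6-O5 breaks and C6-N1 forms, and the phenyl ring passes from oxygen to nitrogen. C3 keeps both of its links to N1 and O5, with the bond orders exchanged.

What is new in the product? It is a tertiary amide, `C[N:1]([C:3](=[O:5])c1ccccc1F)[c:6]1ccccc1`. O5-C3 rises to a double bond and C3-N1 drops to a single bond. O5 is now bonded to C3 alone, and N1 bears the methyl group, C3 and the phenyl ring through C6.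

Geometries from B3LYP-D3(BJ)/def2-SVP; on them electronic energies in the gas phase, barriers from the reactant at its lowest located minimum. This step's barrier reads 44.1 kcal/mol at M06-2X/def2-TZVP and 41.4 kcal/mol at ωB97M-V/def2-TZVP, a move by -2.7 kcal/mol. Its class, 117 steps computed alike, has a median of -3.1 kcal/mol for that change, with eight of ten from -3.9 kcal/mol to -2.7 kcal/mol: this step lies at the upper edge of that span. A next step of this class computed alike: its barrier at M06-2X/def2-TZVP plus the class's median, give or take 0.8 kcal/mol, is what to expect at ωB97M-V/def2-TZVP: it held in eight of ten or more of these steps. This step's own sum, 41.0 kcal/mol, misses its barrier at ωB97M-V/def2-TZVP by 0.4 kcal/mol: within the allowance; without the median added the miss is 2.7 kcal/mol; this step is itself among the 117 steps counted.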